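`C[CH2:8][OH:5].Fc1c(F)c(F)c([C:4](C(F)F)=[O:6])c(F)c1F>>C[CH:8]=[O:5].Fc1c(F)c(F)c([C@H:4](C(F)F)[OH:6])c(F)c1F`

`C[CH2:8][OH:5].COc1ccccc1[C:4](C(F)F)=[O:6]>>C[CH:8]=[O:5].COc1ccccc1[C@H:4](C(F)F)[OH:6]`

One class holds both reactions shown: taken from left to right as drawn, either one is an uncatalysed transfer of two hydrogens from an alcohol to a carbonyl group.

One swap separates the two reactions: the aryl ring on C4 is pentafluorophenyl in the pentafluorophenyl member and 2-methoxyphenyl in the 2-methoxyphenyl member. Left-hand side, both members: ethanol plus a ketone whose carbonyl carbon C4 carries the aryl ring and a difluoromethyl group, with O6 as the carbonyl oxygen. Right-hand side, both members: acetaldehyde plus the secondary alcohol derived from that ketone. Bond bookkeeping, the same for both. H8-C8 breaks and H8-C4 forms. O5-H5 breaks and H5-O6 forms. C4-O6 drops to a single bond, and C8-O5 rises to a double bond. On the right-hand side C4 has four neighbours, the former H8 being the new one, and O6 is a hydroxyl oxygen. C8 is now the aldehyde carbon, with O5 as its carbonyl oxygen.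

Now the changed group. On both sides it is bonded directly to C4 through one ring carbon, so it sits on an atom whose bonds change, and it is next to O6 with C4 between them. It stands in a separate molecule from C8 and O5 on both sides. In the pentafluorophenyl member, each of the five other ring carbons carries a fluorine. In the 2-methoxyphenyl member, a methoxy group sits on the ring carbon next to the one bonded to C4.

Only the medium changes; the reaction energies stay electronic and at B3LYP-D3(BJ)/def2-SVP; either member's reaction energy is a difference between the separate, relaxed molecules of the two sides: right-hand side less left-hand side; reaction energies are ranked with their signs, the more negative being the lower, and not ranked at 1.0 kcal/mol or less apart; the structures of reactants and products were optimised once, in the gas phase, and both media use them.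

The pentafluorophenyl member has a reaction energy of -8.8 kcal/mol in the gas phase, the 2-methoxyphenyl member one of -4.2 kcal/mol, so that the pentafluorophenyl member lies 4.6 kcal/mol lower.

The pentafluorophenyl member's reaction energy in a conductor-like polarizable continuum model of toluene amounts to -8.6 kcal/mol, the 2-methoxyphenyl member's to -4.0 kcal/mol; the pentafluorophenyl member's reaction energy is the lower of the two, by 4.6 kcal/mol.

The 2-methoxyphenyl member's reaction energy less the pentafluorophenyl member's equals the energy of an exchange on paper, in which the 2-methoxyphenyl member's reaction runs forwards and the pentafluorophenyl member's backwards.

As the medium changes, the pentafluorophenyl member's reaction energy shifts by +0.2 kcal/mol, the 2-methoxyphenyl member's by +0.2 kcal/mol: the difference stays at +4.6 kcal/mol, the same to the tenth.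

Within the class (250 counted pairs from 224 reactions), a pair's difference changes by a median of 0.3 kcal/mol, against 0.5 kcal/mol for a reaction energy alone, both as sizes; in eight pairs out of ten the change is 0.6 kcal/mol or less; of 160 pairs with a lower member in the gas phase, that member is still the lower in the conductor-like model of toluene in 152, the other one in none, and the call is too close in 8; this pair was itself counted for the class.

For one more pair from the class, estimate the difference in the conductor-like model of toluene by the one in the gas phase; eight times out of ten the two lie within 0.6 kcal/mol; the lower member stays the lower in 152 of 160 pairs that can be ranked; single reaction energies are shifted more, but less than twice as much: 0.5 kcal/mol against 0.3 kcal/mol in the median; the accuracy of the continuum model is not what these counts test.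

The rule holds exactly here: the difference is the same to the tenth at both settings; the pentafluorophenyl member stays the lower member, in the gas phase and in the conductor-like model of toluene.

How often such an estimate holds was counted on some computed cases of the class; for further cases it may hold less often.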